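`C/[N:2]=[CH:6]/[N:9]1C[CH2:8]1`

With C8-N2 to be made and C8-N9 to be broken in `C/[N:2]=[CH:6]/[N:9]1C[CH2:8]1>>C[N:2]1[CH:6]=[N:9]C[CH2:8]1`, what does this step do to its four reacting atoms?

This step is classed by the bonds that change in it: a carbon-nitrogen bond forms, a carbon-nitrogen bond breaks, a carbon-nitrogen single bond becomes a double bond and a carbon-nitrogen double bond becomes a single bond; the other members are steps that start from one molecule, taken from a public data set and computed anew, that share this pattern.

The class takes in which changing bonds share an atom and leaves out all else in a structure; in size the members go up to 9 non-hydrogen atoms.

The reactant is an amidine that carries a three-membered ring. N2 bears a methyl group and is doubly bonded to C6. C6 bears one hydrogen and a single bond to N9, and thus links the two nitrogens. N9 is the nitrogen of the three-membered ring, whose two carbons are both methylene groups: C8 is one of them, and the other carries no label. C8 bears two hydrogens and is bonded to N9 and to the unlabelled methylene carbon. N2 has no bond to either ring carbon in the reactant.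

C8-N9 breaks, which opens the three-membered ring. C8-N2 forms. N2-C6 drops to a single bond, and C6-N9 rises to a double bond. At the saddle point N2, C6, N9 and C8 form a ring of four atoms.

The product holds a new five-membered ring, closed by the new bond C8-N2. N2 now bears the methyl group, C6 and C8. C6 bears its hydrogen and the double bond to N9, and N9 is still bonded to the unlabelled methylene carbon but no longer to C8.

In this class one molecule passes through the saddle point; its barriers here are measured from the minimum at the reactant end of the path, at B3LYP-D3(BJ)/def2-SVP, on that level's own geometries and harmonic frequencies, the gas ideal at 1 atm, 298.15 K.

The Gibbs free energy of activation is the electronic barrier plus the changes in zero-point energy and thermal enthalpy, plus the entropy term, which is minus the temperature times the change in entropy.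

This step's barrier goes from 45.5 kcal/mol in electronic energy to 43.6 kcal/mol in free energy: by -1.9 kcal/mol.

76 steps of the class are counted: their median correction is -1.8 kcal/mol, and four of five run from -3.2 kcal/mol to -0.7 kcal/mol; this step's correction lies inside that range.

A margin of 1.4 kcal/mol around the electronic barrier less 1.8 kcal/mol took in at least four in five of these steps: keep it for a further step.

Here: 45.5 kcal/mol less 1.8 kcal/mol leaves 43.7 kcal/mol, against 43.6 kcal/mol computed: 0.1 kcal/mol apart, inside the margin.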